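`CCOC(=O)[C:1]#[N+:7][N-:4]C.c1csc([CH:9]=[O:2])c1`

The ring to keep in view has five atoms: C1, N7 and N4 from one partner, C9 and O2 from the other. The step as drawn: `CCOC(=O)[C:1]#[N+:7][N-:4]C.c1csc([CH:9]=[O:2])c1>>CCOC(=O)[C:1]1=[N:7][N:4](C)[C@@H:9](c2cccs2)[O:2]1`. As drawn, from left to right, this step is a 1,3-dipolar cycloaddition of a nitrile imine to a carbonyl group.

Reading the left side: in `CCOC(=O)[C:1]#[N+:7][N-:4]C` the chain runs C1, N7, N4. C1 carries the ester group and has N7 as its other neighbour. N7 stands between C1 and N4, and N4 carries a methyl group. The formal charges are plus on N7 and minus on N4. In `[O:2]=[CH:9]c1cccs1` C9 is the carbonyl carbon, with O2 double-bonded to it, and its other substituents are a thiophene ring and a hydrogen.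

Now the right side. The five atoms sit in one new ring and the formal charges are gone. O2 stands between C9 and C1. N4 has three neighbours: N7, the methyl carbon and C9. The ester group stays on C1, the thiophene ring and the hydrogen stay on C9, and C9 is a stereocentre. The two ends of the three-atom chain meet the two atoms of the carbonyl group, so a ring closes. Two bonds form: C1-O2 closes one side of the ring and N4-C9 closes the other. O2-C9 drops to a single bond. C1-N7 is drawn triple on the left and double on the right.

Conventions for these notes: here the level is B3LYP-D3(BJ)/def2-SVP in the gas phase, energies are told in electronic energy and a barrier is measured from the complex of the two partners, save where something else is named. Also, bond orders are Wiberg bond orders in the IAO basis.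

Now the path. Look at the two new contacts, C1-O2 and N4-C9. The point at 2% of the stretch of the path in which the bonds change has an electronic energy at B3LYP-D3(BJ)/def2-SVP in the gas phase of 4.8 kcal/mol above the complex of the two partners, with 2.50 Å for C1-O2 (bond order 0.05), 2.55 Å for N4-C9 (0.07).

Where does the transition state lie? The transition state is reached at 41% of the stretch of the path in which the bonds change. How far have the bond changes come there? Judged by how far the bond changes have come at the transition state, 26% on average (under 40% early, over 60% late), the transition state is early; the per cent of the stretch says where it lies on the way, which is another measure. How high is the climb to it? The calculation gives a barrier of 9.8 kcal/mol in electronic energy above the complex of the two partners at B3LYP-D3(BJ)/def2-SVP in the gas phase. Beside it stands a barrier of 12.2 kcal/mol in electronic energy above the complex of the two partners at ωB97M-V/def2-TZVP//B3LYP-D3(BJ)/def2-SVP in the gas phase. The path runs in one stage.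

Back to C1-O2 and N4-C9 once more. The point at 50% of the stretch of the path in which the bonds change has an electronic energy at B3LYP-D3(BJ)/def2-SVP in the gas phase of 8.8 kcal/mol above the complex of the two partners, with 1.91 Å for C1-O2 (bond order 0.41), 2.17 Å for N4-C9 (0.33).

The point at 50% of that stretch is not the path's end: its energy stands 46.9 kcal/mol above the minimum at the product end of the path. The step comes out with a reaction energy of -38.1 kcal/mol in electronic energy between the minima at the two ends of the path at B3LYP-D3(BJ)/def2-SVP in the gas phase.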